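`C/[CH:7]=[N+:6](/C)[O-:9].c1cc([C:3]#[CH:4])co1`

Two new bonds have to be made here, C7-C3 and O9-C4, in `C/[CH:7]=[N+:6](/C)[O-:9].c1cc([C:3]#[CH:4])co1>>C[C@@H:7]1[N:6](C)[O:9][CH:4]=[C:3]1c1ccoc1`. Nothing in the drawing breaks outright: C7-N6 drops to a single bond, and C3-C4, triple on the left, stands double on the right. As drawn, from left to right, this step is a 1,3-dipolar cycloaddition of a nitrone to an alkyne.

Which atoms meet which? On the left, C7 carries a methyl group and a hydrogen and is double-bonded to N6, which bears the second methyl group and a positive formal charge. O9, attached to N6, bears the negative formal charge. In the other molecule, C3 carries the five-membered oxygen-containing ring, and C4 is the terminal alkyne carbon with its hydrogen. So C7 joins the ring-bearing carbon, and O9 joins the terminal one. On the right, both formal charges are gone.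

Where was the saddle point found? It and the minima on both sides were optimised at B3LYP-D3(BJ)/def2-SVP, and at the saddle point the reacting atoms C7, N6, O9, C4 and C3 form a ring of five atoms. Every other level here is a single point on those structures. How high is the barrier at the level of the geometry, what does each other level give for this saddle point, and how far does each value stand from the geometry's own?

Unless something else is named, an energy here is an electronic energy at B3LYP-D3(BJ)/def2-SVP in the gas phase and a barrier is counted from the separated molecules. At the level of the geometry, the step faces a barrier of 10.5 kcal/mol at B3LYP-D3(BJ)/def2-SVP in the gas phase, in electronic energy, above the separated molecules. A second basis set gives a barrier of 9.6 kcal/mol at B3LYP-D3(BJ)/6-31G(d)//B3LYP-D3(BJ)/def2-SVP in the gas phase, in electronic energy, above the separated molecules. Next comes a barrier of 18.5 kcal/mol at B3LYP/def2-SVP//B3LYP-D3(BJ)/def2-SVP in the gas phase, in electronic energy, above the separated molecules, from the level that leaves out the dispersion term. Another single point yields a barrier of 9.0 kcal/mol at PBE0-D3(BJ)/def2-SVP//B3LYP-D3(BJ)/def2-SVP in the gas phase, in electronic energy, above the separated molecules. The calculation then arrives at a barrier of 12.9 kcal/mol at ωB97X-D/def2-SVP//B3LYP-D3(BJ)/def2-SVP in the gas phase, in electronic energy, above the separated molecules. The remaining level comes to a barrier of 15.4 kcal/mol at ωB97M-V/def2-TZVP//B3LYP-D3(BJ)/def2-SVP in the gas phase, in electronic energy, above the separated molecules.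

Now the reaction energies, taken in the same order. The level of the geometry has a -48.5 kcal/mol reaction energy at B3LYP-D3(BJ)/def2-SVP in the gas phase, in electronic energy, between the separate, relaxed molecules of the two sides. The second basis set gives a -50.6 kcal/mol reaction energy at B3LYP-D3(BJ)/6-31G(d)//B3LYP-D3(BJ)/def2-SVP in the gas phase, in electronic energy, between the separate, relaxed molecules of the two sides. Next comes a -41.2 kcal/mol reaction energy at B3LYP/def2-SVP//B3LYP-D3(BJ)/def2-SVP in the gas phase, in electronic energy, between the separate, relaxed molecules of the two sides. Another single point yields a -55.7 kcal/mol reaction energy at PBE0-D3(BJ)/def2-SVP//B3LYP-D3(BJ)/def2-SVP in the gas phase, in electronic energy, between the separate, relaxed molecules of the two sides. Then there is a -53.4 kcal/mol reaction energy at ωB97X-D/def2-SVP//B3LYP-D3(BJ)/def2-SVP in the gas phase, in electronic energy, between the separate, relaxed molecules of the two sides. The remaining level comes to a -48.3 kcal/mol reaction energy at ωB97M-V/def2-TZVP//B3LYP-D3(BJ)/def2-SVP in the gas phase, in electronic energy, between the separate, relaxed molecules of the two sides.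

How far, then, does each barrier stand from the value at the level of the geometry? For the second basis set, from B3LYP-D3(BJ)/def2-SVP to B3LYP-D3(BJ)/6-31G(d)//B3LYP-D3(BJ)/def2-SVP the barrier, counted from the separated molecules, moves by 0.9 kcal/mol: the two values count as about the same; both barriers are in electronic energy in the gas phase. As for the dispersion term, at B3LYP-D3(BJ)/def2-SVP, in electronic energy, the D3(BJ) dispersion term lowers the barrier, counted from the separated molecules, by 8.0 kcal/mol. Next in line, from B3LYP-D3(BJ)/def2-SVP to PBE0-D3(BJ)/def2-SVP//B3LYP-D3(BJ)/def2-SVP the barrier, counted from the separated molecules, falls by 1.5 kcal/mol; both barriers are in electronic energy in the gas phase. Then, from B3LYP-D3(BJ)/def2-SVP to ωB97X-D/def2-SVP//B3LYP-D3(BJ)/def2-SVP the barrier, counted from the separated molecules, rises by 2.4 kcal/mol; both barriers are in electronic energy in the gas phase. Finally, from B3LYP-D3(BJ)/def2-SVP to ωB97M-V/def2-TZVP//B3LYP-D3(BJ)/def2-SVP the barrier, counted from the separated molecules, rises by 4.9 kcal/mol; both barriers are in electronic energy in the gas phase.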